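`O=[C:2]=[CH:6]Br.C1CC1[CH:8]=[O:9]`

Substituents at the reacting atoms as drawn, noted for later me: on the ketene side, C6 carries one bromine and one hydrogen, and its neighbour C2 carries the ketene oxygen; on the carbonyl side, C8 carries one hydrogen and a cyclopropyl group, and its neighbour O9 is bare. The whole reaction: `O=[C:2]=[CH:6]Br.C1CC1[CH:8]=[O:9]>>O=[C:2]1[C@@H:6](Br)[C@@H:8](C2CC2)[O:9]1`. As drawn, from left to right, this step is a [2+2] cycloaddition of a ketene with a carbonyl compound to a beta-lactone.

Take the partners one at a time. `O=[C:2]=[CH:6]Br` is a ketene with bromine on its terminal carbon. C2 stands in the middle of the two cumulated double bonds, joined to its oxygen on one side and to C6 on the other. That oxygen is unlabelled and stays a carbonyl oxygen in the product. `[O:9]=[CH:8]C1CC1` is an aldehyde. C8 is the aldehyde carbon, doubly bonded to O9 and joined directly to one carbon of the cyclopropane. The three-membered ring carries no labels and is still intact and still attached to C8 in the product.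

Now the bond changes, read off by comparing the two sides. Two bonds form. C6-C8 is a new bond, joining the bromine-bearing carbon of the ketene to the aldehyde carbon. C2-O9 is a new bond, joining the central ketene carbon to the aldehyde oxygen. C6-C2 drops to a single bond, and C8-O9 drops to a single bond. No atom leaves, so the product holds every atom of the two partners.

The product `O=[C:2]1[O:9][C@H:8](C2CC2)[C@@H:6]1Br` has a four-membered lactone ring made of three carbons and one oxygen. Walking round it from the carbonyl carbon gives C2, C6, C8, O9 and back to C2. C2 keeps its oxygen as the carbonyl group and is now bonded to O9, which gives the ring its ester link. C6 sits between C2 and C8 and holds its bromine and its hydrogen. C8 sits between C6 and O9 and holds its hydrogen and the cyclopropyl group. The bromine and the cyclopropyl group therefore end up on neighbouring ring carbons, and C6 and C8 are each drawn with a defined configuration.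

Counted from the complex of the two partners, the energies are electronic, at B3LYP-D3(BJ)/def2-SVP in the gas phase; how far a bond has come is measured by the share made of its change in Wiberg bond order from end to end of the path. This step's barrier is 23.0 kcal/mol and its reaction energy -25.9 kcal/mol. The saddle point has C6-C8 at 2.38 Å (bond order 0.26) and C2-O9 at 1.69 Å (bond order 0.52). The 342 steps of its class, computed alike, have a median of 34% for how far the two forming bonds have come at the saddle point, and eight of ten lie between 29% and 41%; here it is 37% on the mean: this step lies inside that span. Halved at the median of their reaction energies, -30.7 kcal/mol, these steps show a median of 32% at the saddle points of the more downhill half and of 36% in the other half: 4 points apart, the more downhill half the less far along, but step by step the tie is weak (a correlation of +0.33 between reaction energy and progress; under +0.50): in this class the two halves do not part clearly; this step is of the less downhill half. Three classes computed alike, in the order of their median reaction energies, each with that median and with the median of how far the bonds have come at its saddle points: 67 steps of the kind a diimide reduction of an alkyne: -89.5 kcal/mol, 15%; this step's own class, 342 steps: -30.7 kcal/mol, 34%; 409 steps of the kind a retro-hetero-Diels-Alder loss of carbon dioxide from a 3,6-dihydro-2-pyranone to a diene: -0.4 kcal/mol, 53%. Eight of ten or more of the steps of this step's class keep within 7 points of its median; allow for as much on a next step of the class.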